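Question: in the step `c1cc(ccc1Oc1c2[nH]c([nH]c2ncc1)=O)NC(N(c1[c:5]c(c(cc1OC)Cl)C(F)(F)F)C[CH:4]=[CH2:7])=O>>FC(F)(c1c(cc(OC)c2N(C[CH:4][CH2:7][c:5]21)C(Nc1ccc(cc1)Oc1c2[nH]c(=O)[nH]c2ncc1)=O)Cl)F`, which bonds change, how far have they changed at the saddle point, and how large is the barrier?

As drawn, C5 is an aryl carbon with a free valence. One of its ring neighbours bears the trifluoromethyl group and the other bears the nitrogen. Further round the ring, the chlorine stands beside the trifluoromethyl carbon, and the methoxy group beside the nitrogen-bearing carbon. The nitrogen also carries a carbonyl group and the allyl group, whose methylene is bonded to C4. C4 is double bonded to the terminal carbon C7.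

Two bonds matter. C7-C5 forms, and C7-C4 becomes single. The drawing shows no bond breaking, and in the product the free valence sits on C4.

This is a six-membered ring closure by an aryl radical on an allyl group.

What is the length of the allyl double bond in the reactant? It has C7-C4 at 1.32 Å at the path's reactant end.

And how do the two bonds look at the transition state? The transition state has C7-C5 measuring 2.37 Å at the saddle point and a C7-C4 distance of 1.34 Å in the transition state.

What do they look like in the new ring? There the calculation returns C7-C5 of length 1.52 Å in the path's last minimum and a C7-C4 distance of 1.49 Å at the end of the path.

Now the energies. Here the zero is the minimum at the start of the path, with gas-phase electronic energy. OrbMol v2 (a neural network potential) gave the coordinates and energies.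

How high is the climb? The ring closure has a barrier that comes to 1.9 kcal/mol. The path began from one starting conformer.

Where does the step finish? It comes with a reaction energy of -35.6 kcal/mol from one end of the path to the other. The potential aims to copy ωB97M-V in def2-TZVPD.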